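`CC(=O)[C:3]([C:7](C)=[O:5])=[C:2]=[O:1].C[CH:4]=[O:9]>>CC(=O)[C:3]1=[C:7](C)[O:5][C@@H:4](C)[O:9][C:2]1=[O:1]`

`C[C:7](=[O:5])[C:3](C(F)(F)F)=[C:2]=[O:1].C[CH:4]=[O:9]>>C[C:7]1=[C:3](C(F)(F)F)[C:2](=[O:1])[O:9][C@H:4](C)[O:5]1`

The pair shown is made of two reactions of a single class: each time, from left to right as drawn, a [4+2] cycloaddition of an alpha-oxoketene with a carbonyl compound to a 1,3-dioxin-4-one.

Both reactions share one partner, acetaldehyde, with its carbonyl carbon C4 and oxygen O9. Both ketenes share a ketene unit in which C2 is doubly bonded to C3 and to O1, and C3 bears an acetyl group whose carbonyl carbon and oxygen are C7 and O5. On the left-hand side, the acetyl member and the trifluoromethyl member each have two separate molecules. The right-hand side of each is one molecule containing a six-membered ring. The ring atoms, in sequence, are C3, C7, O5, C4, O9 and C2. The right-hand side has two bonds that the left-hand side lacks: O5-C4 and C2-O9. Each of C4-O9, O5-C7 and C3-C2 drops to a single bond, and C7-C3 rises to a double bond. The one group that is changed is the remaining substituent on C3: an acetyl group in the acetyl member, a trifluoromethyl group in the trifluoromethyl member. It stands on C3 on both sides, directly on an atom whose bonds change. On the right-hand side it is attached to the ring at C3, between C2 and C7, and none of its own atoms belongs to the ring.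

Which member has the lower, that is the more negative, reaction energy is said only for differences above 1.0 kcal/mol; neither the kind of energy nor the level changes: each number is an electronic reaction energy at B3LYP-D3(BJ)/def2-SVP; for both members the reaction energy is taken between the separate, relaxed molecules of the two sides, right-hand side less left-hand side; the four numbers rest on the structures optimised in the gas phase.

The reaction energies in the gas phase are -33.7 kcal/mol (the acetyl member) and -33.9 kcal/mol (the trifluoromethyl member); the two differ by 0.2 kcal/mol: too close to call.

The acetyl member's reaction energy in a conductor-like polarizable continuum model of toluene amounts to -32.3 kcal/mol, the trifluoromethyl member's to -34.0 kcal/mol; the trifluoromethyl member's reaction energy is the lower of the two, by 1.7 kcal/mol.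

The trifluoromethyl member's reaction energy less the acetyl member's equals the energy of an exchange on paper, in which the trifluoromethyl member's reaction runs forwards and the acetyl member's backwards.

Between the gas phase and the conductor-like model of toluene the shifts in reaction energy are +1.4 kcal/mol for the acetyl member, -0.1 kcal/mol for the trifluoromethyl member; the difference reads -0.2 kcal/mol in the gas phase and -1.7 kcal/mol in the conductor-like model of toluene and so changes by 1.5 kcal/mol.

Within the class (824 counted pairs from 468 reactions), one reaction energy shifts by 0.9 kcal/mol and a pair's difference by 0.3 kcal/mol (median sizes); in eight pairs out of ten the difference changes by 0.6 kcal/mol at most; of 551 pairs with a lower member in the gas phase, that member is still the lower in the conductor-like model of toluene in 524, the other one in none, and the call is too close in 27; this pair is one of the pairs counted for the class.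

If a further pair from the class is to be judged, the difference in the conductor-like model of toluene can be put equal to the one in the gas phase, a rule that is off by 0.6 kcal/mol or less eight times out of ten; the lower member stays the lower in 524 of 551 pairs that can be ranked; a difference changes by 0.3 kcal/mol in the median, a reaction energy on its own shifts by 0.9 kcal/mol: at least twice as much; what is measured is the change of medium, not the error of the continuum model.

Held against that rule, this pair's difference changes by 1.5 kcal/mol, outside the rule's 0.6 kcal/mol; no ranking can be given in the gas phase; in the conductor-like model of toluene the trifluoromethyl member is the lower.

How often such an estimate holds was counted on some computed cases of the class; for further cases it may hold less often.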